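In `CCOC(=O)[C@H:1]1[CH2:3][C:7](OC)=[N:6]1>>CCOC(=O)/[CH:1]=[N:6]\[C:7](OC)=[CH2:3]` one bond has to break, the ring bond C3-C1, and no bond forms between atoms that were apart. Three further bonds change as drawn: C3-C7 rises to a double bond, N6-C1 rises to a double bond, and C7-N6 drops to a single bond. C1 carries the ester group and C7 the methoxy group, and each group stays on its carbon. The four-membered ring of the reactant gives way to an open chain with C1, N6, C7 and C3 in a row, so C3 ends as a methylene end. As drawn, from left to right, this step is a four-electron ring opening of a 1-azetine.

The saddle point between these two structures has the ester carbonyl group turned s-trans to the forming N6-C1 double bond. It was located, along with the minima on both sides, by optimisation at B3LYP-D3(BJ)/def2-SVP; every other level here is a single point on those geometries. How high is the barrier of this step? How far does the number differ from one level to the next, and what becomes of the reaction energy? The level is B3LYP-D3(BJ)/def2-SVP in the gas phase and the energies are given in electronic energy, unless something else is named; a barrier is counted from the reactant at its lowest located minimum.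

The shifts come before the barriers. One single point changes the basis set and leaves out the dispersion term: set against B3LYP-D3(BJ)/def2-SVP, B3LYP/6-31G(d)//B3LYP-D3(BJ)/def2-SVP raises the barrier, counted from the reactant at its lowest located minimum, by 2.7 kcal/mol, both in electronic energy in the gas phase. That term can also be taken on its own, and at B3LYP-D3(BJ)/def2-SVP, in electronic energy, the D3(BJ) dispersion term lowers the barrier, counted from the reactant at its lowest located minimum, by 2.0 kcal/mol. With the term kept and another basis set, set against B3LYP-D3(BJ)/def2-SVP, B3LYP-D3(BJ)/def2-TZVP//B3LYP-D3(BJ)/def2-SVP moves the barrier, counted from the reactant at its lowest located minimum, by 0.2 kcal/mol, which counts as about the same, both in electronic energy in the gas phase. Another functional enters in the last two levels. On the basis set of the optimisation, set against B3LYP-D3(BJ)/def2-SVP, ωB97X-D/def2-SVP//B3LYP-D3(BJ)/def2-SVP raises the barrier, counted from the reactant at its lowest located minimum, by 6.4 kcal/mol, both in electronic energy in the gas phase. On the other basis set, set against B3LYP-D3(BJ)/def2-SVP, ωB97X-D/def2-TZVP//B3LYP-D3(BJ)/def2-SVP raises the barrier, counted from the reactant at its lowest located minimum, by 6.3 kcal/mol, both in electronic energy in the gas phase.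

Now the barriers themselves. On the geometries optimised at B3LYP-D3(BJ)/def2-SVP, the saddle point's and those of the minima on both sides, the barrier in electronic energy above the reactant at its lowest located minimum in the gas phase comes to 33.3 kcal/mol at B3LYP-D3(BJ)/def2-SVP, 36.0 kcal/mol at B3LYP/6-31G(d), 35.3 kcal/mol at B3LYP/def2-SVP, 33.1 kcal/mol at B3LYP-D3(BJ)/def2-TZVP, 39.7 kcal/mol at ωB97X-D/def2-SVP and 39.5 kcal/mol at ωB97X-D/def2-TZVP.

The reaction energies keep the same order of levels. The level of the optimisation gives a reaction energy of 5.0 kcal/mol in electronic energy between the separate, relaxed molecules of the two sides at B3LYP-D3(BJ)/def2-SVP in the gas phase. Next stand a reaction energy of 8.7 kcal/mol in electronic energy between the separate, relaxed molecules of the two sides at B3LYP/6-31G(d)//B3LYP-D3(BJ)/def2-SVP in the gas phase and a reaction energy of 7.0 kcal/mol in electronic energy between the separate, relaxed molecules of the two sides at B3LYP/def2-SVP//B3LYP-D3(BJ)/def2-SVP in the gas phase. The following single point yields a reaction energy of 4.7 kcal/mol in electronic energy between the separate, relaxed molecules of the two sides at B3LYP-D3(BJ)/def2-TZVP//B3LYP-D3(BJ)/def2-SVP in the gas phase. The last two levels come to a reaction energy of 11.5 kcal/mol in electronic energy between the separate, relaxed molecules of the two sides at ωB97X-D/def2-SVP//B3LYP-D3(BJ)/def2-SVP in the gas phase and a reaction energy of 11.4 kcal/mol in electronic energy between the separate, relaxed molecules of the two sides at ωB97X-D/def2-TZVP//B3LYP-D3(BJ)/def2-SVP in the gas phase.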